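`C[C:1](=O)[O:2]/[CH:6]=[CH:4]\[CH:3]=[N:7]\c1cccc([N+](=O)[O-])c1>>C[C:1](=O)[N:7](c1cccc([N+](=O)[O-])c1)/[CH:3]=[CH:4]\[CH:6]=[O:2]`

`C[C:1](=O)[O:2]/[CH:6]=[CH:4]\[CH:3]=[N:7]\Cc1ccccc1>>C[C:1](=O)[N:7](Cc1ccccc1)/[CH:3]=[CH:4]\[CH:6]=[O:2]`

The two reactions drawn here belong to one class: read from left to right, each is a 1,5-shift of an acyl group from oxygen to nitrogen.

The single change between the two structures is the group on N7. In the 3-nitrophenyl member, a ring carbon of a benzene ring is bonded directly to N7, and a nitro group stands on that ring, meta to this carbon. In the benzyl member, a methylene carbon is bonded to N7 and links it to an unsubstituted phenyl ring. All other atoms are common to the two molecules. Each reactant is an enol acetate that also holds an imine: C1 is the carbonyl carbon of the acetyl group, O2 joins C1 to C6, a carbon-carbon double bond joins C6 to C4, a single bond joins C4 to C3, and a double bond joins C3 to N7. In both reactions, N7-C1 forms and O2-C1 breaks, which carries the acetyl group from O2 to N7. Along the chain, C6-O2 rises to a double bond, C4-C6 drops to a single bond, C3-C4 rises to a double bond, and N7-C3 drops to a single bond. The varied group therefore sits on an atom of the new bond, and it stays attached to N7 throughout. Each product is a tertiary amide: N7 holds the acetyl group, the varied group and C3, and the chain from C3 ends in an aldehyde at C6.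

No lower barrier is named where the two lie within 1.0 kcal/mol; one set of geometries, from B3LYP-D3(BJ)/def2-SVP, serves both kinds of energy, and the harmonic frequencies come from there too; every barrier below is computed at B3LYP-D3(BJ)/def2-SVP in the gas phase; the zero of both barriers is the reactant at its lowest located minimum; a zero-point-corrected energy holds the electronic energy and the zero-point energy of the harmonic vibrations. In electronic energy one finds a barrier of 14.1 kcal/mol for the 3-nitrophenyl member and of 11.0 kcal/mol for the benzyl member; the benzyl member's is the lower by 3.1 kcal/mol. In the zero-point-corrected energy, the 3-nitrophenyl member has a barrier of 13.9 kcal/mol and the benzyl member one of 11.1 kcal/mol: the benzyl member has the lower barrier, by 2.8 kcal/mol. The change from electronic energy to the zero-point-corrected energy moves the 3-nitrophenyl member's barrier by -0.2 kcal/mol and the benzyl member's by +0.1 kcal/mol; the gap between the two, counted as the benzyl member's barrier less the 3-nitrophenyl member's, changes from -3.1 kcal/mol to -2.8 kcal/mol, by 0.3 kcal/mol. For the 171 pairs counted in this class, which 150 reactions make up, a gap moves by 0.1 kcal/mol in the median where a barrier moves by 0.2 kcal/mol (sizes alone), and by 0.3 kcal/mol or less in eight pairs of ten; of the 103 pairs whose gap is called in electronic energy, the order in the zero-point-corrected energy is the same in 99, the reverse in none and too close to call in 4; this pair is among those counted. Should a further pair of this class come up, the gap in electronic energy stands for the gap in the zero-point-corrected energy, give or take 0.3 kcal/mol in eight cases of ten; against a gap's 0.1 kcal/mol, a barrier's own median move is 0.2 kcal/mol: twice as much or more; the 0.3 kcal/mol comes from the spread of the gaps' moves and says nothing of the error of the harmonic treatment. Here the gap moves by 0.3 kcal/mol, which is within the allowance of 0.3 kcal/mol; the order of the two holds, with the benzyl member the lower in electronic energy as in the zero-point-corrected energy.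

How often such an estimate holds was counted on some computed cases of the class; for further cases it may hold less often.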